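The trifluoromethoxy member is drawn as `CC[B:8](CC)[CH2:9]/[CH:4]=[CH:1]/OC(F)(F)F>>CC[B:8](CC)[C@@H:1](OC(F)(F)F)[CH:4]=[CH2:9]`, and the cyanomethyl member as `CC[B:8](CC)[CH2:9]/[CH:4]=[CH:1]/CC#N>>CC[B:8](CC)[C@H:1](CC#N)[CH:4]=[CH2:9]`. Each of the two reactions drawn here, read from left to right, is a 1,3-borotropic shift of an allylboron compound.

The single change between the two structures is the group on C1. In the trifluoromethoxy member, C1 carries an oxygen that is bonded to a carbon with three fluorines; in the cyanomethyl member, C1 carries a methylene carbon that bears a cyano group. Each reactant is otherwise the same allylborane: boron atom B8 holds two ethyl groups and the methylene carbon C9, C9 is bonded to C4, and C4 is joined to C1 by a double bond. In both reactions, B8-C1 forms and B8-C9 breaks. In the same step, C4-C1 drops to a single bond and C9-C4 rises to a double bond. The varied group therefore sits directly on a reacting atom, C1, which gains the bond to boron, and its own bonds stay as drawn. Each product is a diethylborane in which B8 is bonded to C1. That carbon also holds the varied group, one hydrogen and C4, and it is a stereocentre as drawn. C4 and C9 form a vinyl group with a terminal methylene.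

No structure is optimised anew for the other kind of energy: geometries and harmonic frequencies are those of B3LYP-D3(BJ)/def2-SVP; the numbers compared are barriers at B3LYP-D3(BJ)/def2-SVP in the gas phase; the two barriers have the same kind of zero: the reactant at its lowest located minimum; a gap is called only where it is larger than 1.0 kcal/mol; 298.15 K and 1 atm, ideal gas, are the conditions of the free energies. In electronic energy one finds a barrier of 14.5 kcal/mol for the trifluoromethoxy member and of 14.7 kcal/mol for the cyanomethyl member; with 0.2 kcal/mol between the two, the barriers are too close to call. The barriers in free energy are 17.4 kcal/mol for the trifluoromethoxy member and 19.0 kcal/mol for the cyanomethyl member, a gap of 1.6 kcal/mol with the trifluoromethoxy member as the lower. Between electronic energy and free energy the two barriers move by +2.9 kcal/mol (the trifluoromethoxy member) and +4.3 kcal/mol (the cyanomethyl member); with its sign, as the cyanomethyl member's barrier less the trifluoromethoxy member's, the gap reads +0.2 kcal/mol and then +1.6 kcal/mol: a move of 1.4 kcal/mol. Over 130 counted pairs, made of 95 reactions of this class, 2.2 kcal/mol is the median size of a barrier's move and 0.5 kcal/mol that of a gap's; eight of ten gaps move by 0.9 kcal/mol or less; taken over the 88 pairs whose gap is called in electronic energy: the same order in free energy in 82, the other order in none, too close to call in 6; this pair is one of those counted. Should a further pair of this class come up, the estimate of the gap in free energy is the gap in electronic energy, to within 0.9 kcal/mol in eight cases of ten; the barriers themselves move at least twice as far: 2.2 kcal/mol in the median against 0.5 kcal/mol; these numbers leave aside how near the harmonic treatment comes to the truth. With 1.4 kcal/mol, the move of this pair's gap lies beyond the allowance of 0.9 kcal/mol; too close to call in electronic energy, the pair's order is called in free energy: the trifluoromethoxy member has the lower barrier.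

How often such an estimate holds was counted on some computed cases of the class; for further cases it may hold less often.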